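The bond to make in `FC(F)(F)c1ccc([C:6]#[N+:4][N-:1][CH:9]=[CH2:5])cc1>>FC(F)(F)c1ccc([C:6]2=[N:4][N:1]=[CH:9][CH2:5]2)cc1` is C6-C5. Reading the two sides of the arrow, C9-C5 drops to a single bond, N1-C9 rises to a double bond, and C6-N4, drawn triple on the left, is drawn double on the right. The formal positive charge on N4 and the formal negative charge on N1 are gone from the drawing of `FC(F)(F)c1ccc([C:6]2=[N:4][N:1]=[CH:9][CH2:5]2)cc1`. The product carries a five-membered ring. The aryl ring with its trifluoromethyl group stays on C6 on both sides.

As drawn, from left to right, this step is a 1,5-electrocyclisation of an N-vinyl nitrile imine.

A chemist planning around this step wants one number for the barrier, so what is that number? How high does the saddle point stand above the open-chain starting material? Does the answer move with the kind of energy quoted, with the method, or with the solvent?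

One convention before any figure: what follows is electronic energy at ωB97M-V/def2-TZVP on geometries from B3LYP-D3(BJ)/def2-SVP in the gas phase wherever nothing else is named, with each barrier counted from the minimum at the reactant end of the path. The plain figure for the climb is a 13.6 kcal/mol barrier in electronic energy above the minimum at the reactant end of the path at ωB97M-V/def2-TZVP//B3LYP-D3(BJ)/def2-SVP in the gas phase.

Zero-point energy is the vibrational energy a molecule keeps even at absolute zero, because its atoms never come fully to rest. Including it, the calculation arrives at a 13.0 kcal/mol barrier in electronic energy with zero-point energy above the minimum at the reactant end of the path at ωB97M-V/def2-TZVP//B3LYP-D3(BJ)/def2-SVP in the gas phase. Beside that figure, going from electronic energy to electronic energy with zero-point energy at B3LYP-D3(BJ)/def2-SVP in the gas phase moves the barrier, counted from the minimum at the reactant end of the path, by 0.6 kcal/mol, which counts as about the same.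

Enthalpy is the next kind of energy, and it gives a 12.3 kcal/mol barrier in enthalpy above the minimum at the reactant end of the path at ωB97M-V/def2-TZVP//B3LYP-D3(BJ)/def2-SVP in the gas phase. Beside that figure, going from electronic energy to enthalpy at B3LYP-D3(BJ)/def2-SVP in the gas phase lowers the barrier, counted from the minimum at the reactant end of the path, by 1.3 kcal/mol.

Moving on to free energy, the harmonic treatment gives a 14.1 kcal/mol barrier in free energy (harmonic, 1 atm) above the minimum at the reactant end of the path at ωB97M-V/def2-TZVP//B3LYP-D3(BJ)/def2-SVP in the gas phase. Changing the standard state gives a 14.1 kcal/mol barrier in free energy (harmonic, 1 M) above the minimum at the reactant end of the path at ωB97M-V/def2-TZVP//B3LYP-D3(BJ)/def2-SVP in the gas phase. Treating the low modes differently gives a 13.8 kcal/mol barrier in free energy (low modes after Grimme, 1 atm) above the minimum at the reactant end of the path at ωB97M-V/def2-TZVP//B3LYP-D3(BJ)/def2-SVP in the gas phase. With the other standard state as well, the calculation shows a 13.8 kcal/mol barrier in free energy (low modes after Grimme, 1 M) above the minimum at the reactant end of the path at ωB97M-V/def2-TZVP//B3LYP-D3(BJ)/def2-SVP in the gas phase.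

Now keep the geometries and swap the method. On the geometries optimised at B3LYP-D3(BJ)/def2-SVP, the saddle point's and those of the minima on both sides, the barrier in electronic energy above the minimum at the reactant end of the path in the gas phase comes to 18.1 kcal/mol at B3LYP-D3(BJ)/def2-SVP, 17.0 kcal/mol at B3LYP/6-31G(d), 15.0 kcal/mol at B3LYP-D3(BJ)/6-31G(d), 15.4 kcal/mol at ωB97X-D/6-311+G(d,p) and 13.6 kcal/mol at ωB97M-V/def2-TZVP. Method by method, set against B3LYP-D3(BJ)/def2-SVP, B3LYP/6-31G(d)//B3LYP-D3(BJ)/def2-SVP lowers the barrier, counted from the minimum at the reactant end of the path, by 1.1 kcal/mol, both in electronic energy in the gas phase. Next, set against B3LYP-D3(BJ)/def2-SVP, B3LYP-D3(BJ)/6-31G(d)//B3LYP-D3(BJ)/def2-SVP lowers the barrier, counted from the minimum at the reactant end of the path, by 3.1 kcal/mol, both in electronic energy in the gas phase. Then, set against B3LYP-D3(BJ)/def2-SVP, ωB97X-D/6-311+G(d,p)//B3LYP-D3(BJ)/def2-SVP lowers the barrier, counted from the minimum at the reactant end of the path, by 2.7 kcal/mol, both in electronic energy in the gas phase.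

Solvent is the last thing the calculation varies. With the one solvent, going from the gas phase to a conductor-like polarizable continuum model of acetonitrile at B3LYP-D3(BJ)/def2-SVP, in electronic energy, moves the barrier, counted from the minimum at the reactant end of the path, by 0.5 kcal/mol, which counts as about the same, and going from the gas phase to the SMD (solvation model based on density) continuum model of acetonitrile at B3LYP-D3(BJ)/def2-SVP, in electronic energy, moves the barrier, counted from the minimum at the reactant end of the path, by 0.3 kcal/mol, which counts as about the same. With the other, going from the gas phase to a conductor-like polarizable continuum model of toluene at B3LYP-D3(BJ)/def2-SVP, in electronic energy, moves the barrier, counted from the minimum at the reactant end of the path, by 0.3 kcal/mol, which counts as about the same, and going from the gas phase to the SMD (solvation model based on density) continuum model of toluene at B3LYP-D3(BJ)/def2-SVP, in electronic energy, moves the barrier, counted from the minimum at the reactant end of the path, by 0.2 kcal/mol, which counts as about the same.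

Where does the step lead? The step has a reaction energy of -38.0 kcal/mol in electronic energy between the minima at the two ends of the path at B3LYP-D3(BJ)/def2-SVP in the gas phase. The step shows a reaction energy of -50.4 kcal/mol in electronic energy between the minima at the two ends of the path at ωB97M-V/def2-TZVP//B3LYP-D3(BJ)/def2-SVP in the gas phase.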